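The exam question: which bonds change in `CC(C)[C:9]1=[CH:4][C@@H:8]2[CH2:3][CH2:11][C@H:1]1[C:7](C#N)=[C:6]2C#N>>CC(C)[c:9]1[cH:4][cH:8][c:6](C#N)[c:7](C#N)[cH:1]1.[CH2:3]=[CH2:11]`, and what stands on each reacting atom?

The step drawn here, read from left to right, is a retro-Diels-Alder loss of an alkene from a bicyclooctadiene to an arene.

Two bonds have to break, C8-C3 and C1-C11. The bonds to be made are changes of order between atoms already joined: C11-C3 rises to a double bond, and C8-C4, C8-C6, C9-C1 and C1-C7 gain double-bond character. C4-C9 and C7-C6, drawn double in the reactant, fall in order to bonds of the new ring.

The reactant has two bridgehead carbons, C1 and C8, each bearing one hydrogen. Three two-carbon bridges join them. One runs from C1 through C9 and C4 to C8; C9 bears the isopropyl group, C4 bears a hydrogen, and the two are doubly bonded. Another runs from C1 through C7 and C6 to C8, with a double bond between C7 and C6 and a cyano group on each of these two carbons. The remaining bridge runs from C1 through C11 and C3 to C8; C11 and C3 are methylene groups with no other substituent. The six atoms C1, C9, C4, C8, C6 and C7 already form a six-membered ring in the reactant, and the methylene bridge links C1 and C8 across it.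

Loss of that bridge turns this ring into a benzene ring, in which C1 and C8 now bear just their hydrogen and two ring neighbours each. The ring carries the isopropyl group and two cyano groups on adjacent carbons, and C11 and C3 leave as ethene.

In this class one molecule passes through the saddle point; level, geometries and harmonic frequencies: B3LYP-D3(BJ)/def2-SVP, gas phase; both barriers count from the reactant at its lowest located minimum. Added here is the change in zero-point energy, the energy that a molecule's vibrations keep even at absolute zero. 31.4 kcal/mol in electronic energy, 28.4 kcal/mol with zero-point energy: a correction of -3.0 kcal/mol. Four in five of 113 counted reactions of the class show a correction from -3.0 kcal/mol to -2.5 kcal/mol, median -2.7 kcal/mol. For a further reaction of the class: its electronic barrier less 2.7 kcal/mol, margin 0.3 kcal/mol: enough in at least four of five counted reactions. Here: 31.4 kcal/mol less 2.7 kcal/mol leaves 28.7 kcal/mol, against 28.4 kcal/mol computed: 0.3 kcal/mol apart, inside the margin.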